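`C[C:2](=[O:5])[CH:4]=[C:9]=[O:1].C[C:8]#[CH:7]>>C[c:2]1[o:5][cH:7][c:8](C)[c:9](=[O:1])[cH:4]1`

`C[C:2](=[O:5])[CH:4]=[C:9]=[O:1].CC[C:8]#[CH:7]>>CC[c:8]1[c:9](=[O:1])[cH:4][c:2](C)[o:5][cH:7]1`

As drawn, from left to right, either reaction is a [4+2] cycloaddition of an alpha-oxoketene with an alkyne to a 4H-pyran-4-one.

The single change between the two structures is the group on C8: a methyl group in the methyl member, an ethyl group in the ethyl member. All else is common to both. The shared partner is an alpha-oxoketene in which C2 carries a methyl group and a carbonyl oxygen, O5, and is joined to C4. C4 bears hydrogen and is double-bonded to C9, and C9 is double-bonded to O1. The other partner is a terminal alkyne, with hydrogen on C7 and the varied group on C8. Two bonds form: O5-C7, from the carbonyl oxygen to the hydrogen-bearing alkyne carbon, and C9-C8, from the central ketene carbon to the alkyne carbon with the varied group. No bond breaks as drawn. The varied group sits directly on an atom that gains a bond. Within the drawn frame, C4-C9 drops to a single bond, O5-C2 drops to a single bond, C2-C4 rises to a double bond, and the triple bond C7-C8 becomes a double bond. Each product is a six-membered ring of C2, O5, C7, C8, C9 and C4. In it, O1 stays on C9 as a carbonyl oxygen, C2 keeps its methyl group, C7 keeps its hydrogen, and C8 keeps the varied group.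

The energies in both media rest on the geometries optimised in the gas phase; no lower barrier is named where the two lie within 1.0 kcal/mol; the barriers are told in electronic energy, all of them at B3LYP-D3(BJ)/def2-SVP; for either member a barrier is the height above the separated molecules.

In the gas phase the barrier is 16.5 kcal/mol for the methyl member and 15.5 kcal/mol for the ethyl member: 1.0 kcal/mol apart, and so too close to call.

The methyl member's barrier stands at 18.5 kcal/mol and the ethyl member's at 17.4 kcal/mol in a conductor-like polarizable continuum model of toluene: the two lie 1.1 kcal/mol apart, and the ethyl member has the lower barrier.

With the change of medium the methyl member's barrier moves by +2.0 kcal/mol and the ethyl member's by +1.9 kcal/mol; the gap between the two, counted as the ethyl member's barrier less the methyl member's, changes from -1.0 kcal/mol to -1.1 kcal/mol, by 0.1 kcal/mol.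

For the 299 pairs counted in this class, which 216 reactions make up, barriers move by 1.4 kcal/mol in the median, gaps by 0.2 kcal/mol, each taken without its sign; in eight of ten pairs the gap moves by 0.4 kcal/mol at most; 196 of the pairs have a gap that is called in the gas phase: in the conductor-like model of toluene the order is kept in 181 of these, turned round in none and too close to call in 15; this pair is among those counted.

Where a further pair of the class comes in, the gap in the gas phase stands for the gap in the conductor-like model of toluene, give or take 0.4 kcal/mol in eight cases of ten; against a gap's 0.2 kcal/mol, a barrier's own median move is 1.4 kcal/mol: twice as much or more; none of these numbers says how accurate the continuum model is.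

Here the gap moves by 0.1 kcal/mol and so lies within the 0.4 kcal/mol that eight of ten keep; in the gas phase the two are too close to call; in the conductor-like model of toluene the ethyl member has the lower barrier.

How often such an estimate holds was counted on some computed cases of the class; for further cases it may hold less often.

B3LYP-D3(BJ)/def2-SVP puts the gas-phase barriers too low: on the same geometries ωB97M-V/def2-TZVP gives 25.0 kcal/mol for the methyl member and 24.0 kcal/mol for the ethyl member.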